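The case begins with the two partners as drawn, `OO[C:4]1([OH:1])N[CH2:8]1` and `[CH2:5]=[CH2:3]`. The first is a three-membered ring made of C4, a nitrogen and the methylene carbon C8. C4 carries two further groups: a hydroxyl group, whose oxygen is O1 and whose hydrogen is H1, and a hydroperoxy group. The second partner is ethylene, with no substituent on either C3 or C5. The product `OO[C:4](N[CH2:8][CH2:3][CH3:5])=[O:1]` is an open chain in which the nitrogen bears a three-carbon chain and C4 has a carbonyl oxygen. Reading one side against the other, C8-C4 breaks and O1-H1 breaks, while C8-C3 forms and C5-H1 forms. C4-O1 rises to a double bond, and C3-C5 drops to a single bond. The reacting atoms make up a ring of six atoms at the transition state.

What would one anticipate from these drawings alone? The forecaster reasoned that ethylene offers no activation of its own. It thought that changing four bonds at once over such an alkene should be costly, so a high barrier was expected despite a favourable driving force. The forecaster judged the ring bond to be the weakest of the bonds involved. It reasoned that this bond should stretch ahead of the loss of the hydroxyl hydrogen, and that the hydrogen transfer should come at the end. The path was therefore expected to run in two stages, ring opening and then capture of the alkene with delivery of the hydrogen. The forecaster argued that the driving force would pull the saddle point toward the reactant side while the hydrogen shift would hold it back, so the transition state should be central.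

Two conventions are needed for the path itself: bond orders are Wiberg bond orders in the IAO basis, and what follows is electronic energy at B3LYP-D3(BJ)/def2-SVP in the gas phase wherever nothing else is named, with each barrier counted from the complex of the two partners.

The place to look is the top of the profile, where all four bonds of the six-atom ring can be inspected side by side. 33% into the stretch of the path in which the bonds change, the electronic energy at B3LYP-D3(BJ)/def2-SVP in the gas phase stands at 37.6 kcal/mol above the complex of the two partners; C5-H1 is 1.29 Å long (bond order 0.50), C8-C3 is 2.31 Å long (0.33), O1-H1 is 1.31 Å long (0.36), C8-C4 is 1.71 Å long (0.59). As for location, the transition state lies at 33% of the stretch of the path in which the bonds change. For the climb the calculation gives a barrier of 37.6 kcal/mol in electronic energy above the complex of the two partners at B3LYP-D3(BJ)/def2-SVP in the gas phase. A single-point evaluation on the same geometry yields a barrier of 45.2 kcal/mol in electronic energy above the complex of the two partners at ωB97M-V/def2-TZVP//B3LYP-D3(BJ)/def2-SVP in the gas phase. On the height of the climb, the blind forecast of 38.0 kcal/mol for the barrier in electronic energy above the complex of the two partners at B3LYP-D3(BJ)/def2-SVP in the gas phase was 0.4 kcal/mol too high, which counts as a hit.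

One comparison among the bonds at this point is available: at the transition state, C5-H1 is further along than C8-C3. The guess that the hydrogen transfer would come at the end therefore does not hold. The blind forecast that the transition state would be central holds: judged by how far the bond changes have come, the transition state is central.

What remains to be examined is the product end of the path, in particular the new carbon-carbon contact and the separation of the former ring atoms. 95% into the stretch of the path in which the bonds change, the electronic energy at B3LYP-D3(BJ)/def2-SVP in the gas phase stands at 13.5 kcal/mol below the complex of the two partners; C5-H1 is 1.09 Å long (bond order 0.92), C8-C3 is 1.86 Å long (0.93), O1-H1 is 1.86 Å long (0.03), C8-C4 is 2.12 Å long (0.07).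

Concerning the profile as a whole, the blind forecast that the path would run in two stages does not hold: the path has a single stage. Now the sequence of ring opening and hydrogen departure. The forecast that C8-C4 would change before O1-H1 along the path has the numbers leaning against it: they put O1-H1 ahead, though not by enough on every measure for a firm call.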